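`Fc1ccccc1[C:9]#[N+:1][S-:3].O=C[CH:4]=[CH2:6]`

Both reactions start from one molecule, `Fc1ccccc1[C:9]#[N+:1][S-:3]`, in which C9 carries the fluorophenyl group and is joined to N1, and N1 to the terminal sulfur S3. Both bring it to an alkene whose C6 end is a methylene and whose C4 end carries one substituent. In both, C9-C6 forms and S3-C4 forms in the same step, while C6-C4 drops to a single bond and C9-N1 drops from a triple to a double bond. Each product holds a five-membered ring of sulfur, nitrogen and three carbons.

The one difference is the group on C4: a formyl group in `[CH2:6]=[CH:4]C=O` and a methoxy group in `[CH2:6]=[CH:4]OC`. That group stands directly on an atom of a new bond, S3-C4, and C6, the neighbour of C4, belongs to the other new bond, C9-C6. What does exchanging the group do to the height of the barrier? Does the exchange show at S3-C4, at C9-C6, or at both? What charges do the reacting atoms carry at the saddle point, and where does each step end?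

Unless something else is named, an energy here is an electronic energy at ωB97M-V/def2-TZVP on geometries from B3LYP-D3(BJ)/def2-SVP in the gas phase, and a barrier is counted from the separated molecules. In the calculation, from the formyl member to the methoxy member the barrier in electronic energy above the separated molecules at ωB97M-V/def2-TZVP//B3LYP-D3(BJ)/def2-SVP in the gas phase goes up by 3.8 kcal/mol, from 5.7 kcal/mol to 9.5 kcal/mol.

The atoms of the two saddle points come next, and charges are IAO charges and bond orders are Wiberg bond orders in the IAO basis, at B3LYP-D3(BJ)/def2-SVP. On the position along the path, the transition state is early in both members. The bond at the varied atom is the one to ask about now: how long is S3-C4 in each structure? S3-C4 at the transition state of the formyl member, 2.82 Å, is shorter than that bond at the transition state of the methoxy member, 2.97 Å. Turning to C9-C6 and to the atom C9, the two members are about the same in the C9-C6 distance and the charge on C9, all at the transition state.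

What of the charges on the atoms that meet? Beginning with the atom that carries the group, the charge on C4 at the transition state of the methoxy member, 0.09 e, is more positive than that at the transition state of the formyl member, -0.18 e. Moving to its neighbour, the charge on C6 at the transition state of the formyl member, -0.28 e, is more positive than that at the transition state of the methoxy member, -0.37 e. At the other end of the forming S3-C4 contact, the charge on S3 at the transition state of the methoxy member, -0.05 e, is more negative than that at the transition state of the formyl member, 0.09 e.

The two steps end at `O=C[C@@H]1CC(c2ccccc2F)=NS1` and `CO[C@H]1CC(c2ccccc2F)=NS1`, and the reaction energy in electronic energy between the separate, relaxed molecules of the two sides at ωB97M-V/def2-TZVP//B3LYP-D3(BJ)/def2-SVP in the gas phase for the formyl member, -51.5 kcal/mol, and that for the methoxy member, -51.3 kcal/mol, are about the same. For a second look at the barriers, the barrier in electronic energy above the separated molecules at B3LYP-D3(BJ)/def2-SVP in the gas phase for the methoxy member, 4.4 kcal/mol, is higher than that for the formyl member, 0.7 kcal/mol.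

Which S3-C4 distance goes with which barrier?

In this pair the lower barrier in electronic energy above the separated molecules at ωB97M-V/def2-TZVP//B3LYP-D3(BJ)/def2-SVP in the gas phase goes with the shorter S3-C4 distance at the transition state.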